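Groups first, then the bonds. The reaction as drawn: `Fc1ccc([C@@H:1]([CH:8]=[CH2:3])[O:9][C:7](C(F)(F)F)=[NH:6])cc1>>Fc1ccc(/[CH:1]=[CH:8]\[CH2:3][NH:6][C:7](C(F)(F)F)=[O:9])cc1`. The step drawn here, read from left to right, is a [3,3]-sigmatropic rearrangement of an allylic imidate to an amide (the Overman type).

On the left, C1 carries a para-fluorophenyl group, one hydrogen, the vinyl unit made of C8 and C3, and O9; it is a stereocentre as drawn. C8 bears one hydrogen, and C3 is the methylene end of the vinyl unit. O9 links C1 to C7. C7 carries a trifluoromethyl group and a double bond to N6, and N6 holds one hydrogen. The reactant is an imidate whose oxygen is bonded to a carbon that is both benzylic and allylic.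

On the right stands an amide. C7 is now a carbonyl carbon with O9 as its oxygen, and N6 is the amide nitrogen, bonded to C7 and C3. C3 is now a methylene group between C8 and N6. C1 is now an alkene carbon and no stereocentre, and the alkene is drawn cis, with the para-fluorophenyl group and C3 on the same side.

N6-C3 forms and O9-C1 breaks. C7-O9 rises to a double bond, and N6-C7 drops to a single bond. C1-C8 rises to a double bond, and C8-C3 drops to a single bond. At the saddle point the reacting atoms form a ring of six atoms, a chair.

One level serves throughout, B3LYP-D3(BJ)/def2-SVP, and the energies are electronic; barriers are heights above the reactant at its lowest located minimum; the structures are the gas-phase ones throughout, and a solvent model is laid on them in single-point calculations. This step's barrier stands at 28.9 kcal/mol in the gas phase and at 26.4 kcal/mol in a conductor-like polarizable continuum model of acetonitrile: a change of -2.5 kcal/mol. In the class as counted, 395 steps, the same change of medium shifts the barrier by -1.9 kcal/mol in the median, and by -3.3 kcal/mol to -0.4 kcal/mol in eight of ten; this step, itself counted, lies within that span. Should a further step of the class come up, its barrier in the gas phase less 1.9 kcal/mol stands for the one in the conductor-like model of acetonitrile, in most cases within 1.5 kcal/mol, the farthest that the span runs from its median; the margin tells how well the one medium's barrier can stand in for the other's, nothing on the continuum model's accuracy; the margin of this class is larger than half of its median shift (1.5 kcal/mol against 1.9 kcal/mol): in eight of ten counted steps the barrier shifts the same way, by -3.3 kcal/mol at one end and -0.4 kcal/mol at the other. Taking this step as the case, 28.9 kcal/mol less 1.9 kcal/mol is 27.0 kcal/mol, and the calculation in the conductor-like model of acetonitrile has 26.4 kcal/mol, a distance of 0.6 kcal/mol, inside the margin; had nothing been taken off, 2.5 kcal/mol would lie between the two.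

How often such an estimate holds was counted on some computed cases of the class; for further cases it may hold less often.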